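How high is the barrier of this step, and what does anyone mean by "the barrier"?

It is a fair question, and the answer takes a few stages, so let us start with the structures. The step as drawn is `COC[C:8](COC)=[O+:9][BH3-:1]>>COC[CH:8](COC)[O:9][BH2:1]`. On the left, C8 carries two methoxymethyl groups and a double bond to O9. O9 is bonded to B1, and B1 holds H1 and two further hydrogens. O9 bears a positive formal charge and B1 a negative one. On the right, C8 carries those same two groups, the former H1 and O9, and neither O9 nor B1 has a formal charge. Reading across the arrow, the new bond H1-C8 forms, B1-H1 breaks, and C8-O9 drops to a single bond.

The step drawn here, read from left to right, is a hydride shift from boron to carbon in the Lewis adduct of a borane and a carbonyl compound.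

One saddle point lies between these two ends, and several correct numbers can be quoted for it. So we have some questions to ask. How high is that saddle point? What happens to its height when the geometries stay put and the method for the energy changes? And what happens when a continuum takes the place of the gas phase?

We need a convention to begin with: the level is ωB97M-V/def2-TZVP//B3LYP-D3(BJ)/def2-SVP in the gas phase and the energies are given in electronic energy, unless something else is named; a barrier is counted from the reactant at its lowest located minimum. The passage of H1 from B1 to C8 meets a barrier of 15.7 kcal/mol in electronic energy above the reactant at its lowest located minimum at ωB97M-V/def2-TZVP//B3LYP-D3(BJ)/def2-SVP in the gas phase.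

Now hold the structures still and change only the method. On the geometries optimised at B3LYP-D3(BJ)/def2-SVP, the saddle point's and those of the minima on both sides, the barrier in electronic energy above the reactant at its lowest located minimum in the gas phase comes to 17.0 kcal/mol at B3LYP-D3(BJ)/def2-SVP, 17.8 kcal/mol at B3LYP/6-31G(d), 16.2 kcal/mol at B3LYP-D3(BJ)/6-31G(d), 16.9 kcal/mol at PBE0-D3(BJ)/def2-SVP and 15.7 kcal/mol at ωB97M-V/def2-TZVP.

Take the level of the geometries as the reference for each comparison. Against that reference, going from B3LYP-D3(BJ)/def2-SVP to B3LYP/6-31G(d)//B3LYP-D3(BJ)/def2-SVP, in electronic energy in the gas phase, moves the barrier, counted from the reactant at its lowest located minimum, by 0.8 kcal/mol, which counts as about the same. The next comparison runs the same way: going from B3LYP-D3(BJ)/def2-SVP to B3LYP-D3(BJ)/6-31G(d)//B3LYP-D3(BJ)/def2-SVP, in electronic energy in the gas phase, moves the barrier, counted from the reactant at its lowest located minimum, by 0.8 kcal/mol, which counts as about the same. A third comparison completes the set, and going from B3LYP-D3(BJ)/def2-SVP to PBE0-D3(BJ)/def2-SVP//B3LYP-D3(BJ)/def2-SVP, in electronic energy in the gas phase, moves the barrier, counted from the reactant at its lowest located minimum, by 0.1 kcal/mol, which counts as about the same.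

The medium comes last. One continuum model enters, and going from the gas phase to a conductor-like polarizable continuum model of acetonitrile at B3LYP-D3(BJ)/def2-SVP, in electronic energy, raises the barrier, counted from the reactant at its lowest located minimum, by 1.4 kcal/mol. A second model of that medium is treated likewise, and going from the gas phase to the SMD (solvation model based on density) continuum model of acetonitrile at B3LYP-D3(BJ)/def2-SVP, in electronic energy, raises the barrier, counted from the reactant at its lowest located minimum, by 1.9 kcal/mol. A different medium comes next, and going from the gas phase to a conductor-like polarizable continuum model of toluene at B3LYP-D3(BJ)/def2-SVP, in electronic energy, moves the barrier, counted from the reactant at its lowest located minimum, by 0.8 kcal/mol, which counts as about the same.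

And where does the step lead, once the former H1 sits on C8? The step has a -34.7 kcal/mol reaction energy in electronic energy between the minima at the two ends of the path at B3LYP-D3(BJ)/def2-SVP in the gas phase. The reaction shows a -35.1 kcal/mol reaction energy in electronic energy between the minima at the two ends of the path at ωB97M-V/def2-TZVP//B3LYP-D3(BJ)/def2-SVP in the gas phase.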